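Take the groups on the reacting atoms. In `CC(=O)/[CH:5]=[N+:8](\C)[CH2-:7]`, C5 carries an acetyl group and one hydrogen and is drawn double to N8. N8 carries a methyl group and a positive formal charge. C7, its other reacting neighbour, is a methylene end with a negative formal charge. In `CO[C:3](C)=[CH2:1]`, C3 carries a methoxy group and a methyl group, and C1 is a methylene end, joined to C3 by the double bond. The step as drawn is `CC(=O)/[CH:5]=[N+:8](\C)[CH2-:7].CO[C:3](C)=[CH2:1]>>CO[C@@:3]1(C)[C@@H:5](C(C)=O)[N:8](C)[CH2:7][CH2:1]1`.

The step drawn here, read from left to right, is a 1,3-dipolar cycloaddition of an azomethine ylide to an alkene.

Two bonds form, C5-C3 and C7-C1. C5-C3 joins the two carbons that carry substituents, and C7-C1 joins the two methylene ends. C3-C1 and C5-N8 each drop to a single bond. The product holds a five-membered ring with one nitrogen atom, and its drawing has no formal charges. There C3 is a ring atom with the methoxy group and the methyl group, C5 is a ring atom with the acetyl group and stands next to N8, and N8 keeps its methyl group. C1 and C7 are the two ring methylene groups.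

For the energies, unless something else is named, barriers are counted from the complex of the two partners and given in electronic energy, in the gas phase, at B3LYP-D3(BJ)/def2-SVP. For the new bonds, bond orders are Wiberg bond orders in the IAO basis.

Look at the pairs C5 with C3 and C7 with C1. The point at 3% of the stretch of the path in which the bonds change has an electronic energy at B3LYP-D3(BJ)/def2-SVP in the gas phase of 4.9 kcal/mol above the complex of the two partners, with 2.97 Å for C5-C3 (bond order 0.04), 2.70 Å for C7-C1 (0.07).

Where does the transition state lie? The transition state is reached at 35% of the stretch of the path in which the bonds change. Its shape is exo, with the carbonyl group on C5 s-cis. Endo and exo go by the alkene's methyl group here, and not by its ether group.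

How high does it stand? The climb comes out as a 10.9 kcal/mol barrier in electronic energy above the complex of the two partners at B3LYP-D3(BJ)/def2-SVP in the gas phase. Beside it stands a 13.9 kcal/mol barrier in electronic energy above the complex of the two partners at ωB97M-V/def2-TZVP//B3LYP-D3(BJ)/def2-SVP in the gas phase.

How far have the two forming bonds come at that transition state? At the transition state the two forming bonds stand, on average, at 31% of their change in bond order; under 40% counts as early and over 60% as late, so it is early; the per cent of the stretch measures something else, the place on the way.

Which of them has come further, C5-C3 or C7-C1? At the transition state, C5-C3 is less advanced than C7-C1.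

Do C5-C3 and C7-C1 change together or one after the other over the whole path? Along the path C5-C3 lags behind C7-C1. In figures, C7-C1 reaches half of its change at 40% of the stretch of the path in which the bonds change, and C5-C3 reaches half of its change at 65% of that stretch. The path has a single stage.

The two new bonds, C5-C3 and C7-C1, come up once more. The point at 98% of the stretch of the path in which the bonds change has an electronic energy at B3LYP-D3(BJ)/def2-SVP in the gas phase of 22.1 kcal/mol below the complex of the two partners, with 1.80 Å for C5-C3 (bond order 0.81), 1.56 Å for C7-C1 (0.98). At 98% of that stretch the path is not yet at its end: the energy there lies 9.1 kcal/mol above the minimum at the product end of the path. The calculation gives a reaction energy of -31.2 kcal/mol in electronic energy between the minima at the two ends of the path at B3LYP-D3(BJ)/def2-SVP in the gas phase. On the same geometries the more reliable ωB97M-V/def2-TZVP gives this step a reaction energy of -41.2 kcal/mol.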